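`N#CCC1(CC#N)C[C:8](=[O+:9][O-:6])C1`

The bonds to work on are C8-O6 and C8-O9, in the step as drawn: `N#CCC1(CC#N)C[C:8](=[O+:9][O-:6])C1>>N#CCC1(CC#N)C[C:8]2(C1)[O:9][O:6]2`. As drawn, from left to right, this step is a closure of a carbonyl oxide to a dioxirane. On the left stands a four-membered carbon ring. One ring carbon bears two cyanomethyl arms, each a methylene group ending in a cyano group. C8 is the ring carbon across from it, and it holds the carbonyl oxide: a double bond from C8 to O9, with O6 at the end of the chain on O9. O9 carries a formal positive charge and O6 a formal negative charge. On the right stands a spiro compound with no formal charges at all: the four-membered ring and a three-membered ring of one carbon and two oxygen atoms share one carbon. C8 is that shared carbon, and O9 and O6 are the two ring oxygens. The one new bond on the product side is C8-O6, which joins the chain-end oxygen back onto the carbon. C8-O9 drops to a single bond. C8 starts with three bonded neighbours and ends with four, while O6 starts with one and ends with two. Throughout this class one molecule becomes another; both reaction energies are taken between the reactant and the product, each at its lowest located minimum, the reactant side's energy being taken off the product side's; everything here is at B3LYP-D3(BJ)/def2-SVP in the gas phase, the geometries and harmonic frequencies too. This step's reaction energy is -22.8 kcal/mol in electronic energy and -22.1 kcal/mol with zero-point energy: a correction of +0.7 kcal/mol. Zero-point energy is what vibrations hold even at absolute zero, and the correction is its change from the reactant side to the product side; no molecule is gained or lost here, so the correction reflects stiffer or softer vibrations, not more or fewer of them. Taking every class together, over 17,607 computed steps in which one molecule becomes another, none larger than 26 non-hydrogen atoms, the median correction is 0.0 kcal/mol, four in five from -0.9 kcal/mol to +1.9 kcal/mol; where no class is known, the rule by the count of molecules adds nothing to the electronic reaction energy; keep a margin of 1.9 kcal/mol. In this class by itself 32 steps are counted: a median correction of +0.6 kcal/mol, with four in five from +0.3 kcal/mol to +0.8 kcal/mol; the step told here stands inside that range. Knowing the class sharpens the estimate: add 0.6 kcal/mol to the electronic reaction energy of a further step to reach the one with zero-point energy, margin 0.3 kcal/mol, and at least four in five of the counted corrections lie that near the median; such a margin covers the correction alone and says nothing of how accurate either reaction energy is. This step by the count of molecules: -22.8 kcal/mol unchanged, against -22.1 kcal/mol from the calculation, a gap of 0.7 kcal/mol, inside the count's margin of 1.9 kcal/mol. With the class known, -22.8 kcal/mol plus 0.6 kcal/mol comes to -22.2 kcal/mol, which leaves 0.1 kcal/mol to the computed -22.1 kcal/mol, inside the class's margin of 0.3 kcal/mol; here the class's rule comes nearer.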